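`[Pd:5](<-[C:2]1N(c2c(cc(cc2C)C)C)C=CN1c1c(C)cc(C)cc1C)([C@@H:6]([CH2:4]c1c(cccc1)[C@@H](O)c1cn(nn1)-c1ccc(C(=O)OC)cc1)C(=O)OC)[Br:3]`

Let us begin with what stays the same on both sides of the step: the aryl arm on C4, with its hydroxyl carbon, its triazole ring and its benzoate ester, rides along untouched, and the methyl ester stays on C6. Here is the step we have on the board.

`[Pd:5](<-[C:2]1N(c2c(cc(cc2C)C)C)C=CN1c1c(C)cc(C)cc1C)([C@@H:6]([CH2:4]c1c(cccc1)[C@@H](O)c1cn(nn1)-c1ccc(C(=O)OC)cc1)C(=O)OC)[Br:3]>>[PdH:5]<-1(<-[C:2]2N(c3c(C)cc(cc3C)C)C=CN2c2c(C)cc(C)cc2C)(<-[CH:4](c2ccccc2[C@H](c2cn(nn2)-c2ccc(C(=O)OC)cc2)O)=[CH:6]1C(=O)OC)[Br:3]`

The ligands on Pd5 at the start include a dimesityl imidazolylidene carbene and bromide. What happens here is the loss of a beta hydrogen from a palladium alkyl to the metal. By the drawing, Pd5-H4 forms, and C4-H4 breaks; C4 joins Pd5 as part of the bound alkene. The drawing omits it, but at the start H4 and C4 are already held by Pd5, an agostic contact. The source of both geometries and energies is a neural network potential, OrbMol v2.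

A forecaster given the kind of step, the drawing and a short note on the start, and no number, reasoned that the start was already an agostic complex, with most of the approach to the metal paid for, and looked for a low barrier, with H4 only sliding from C4 onto Pd5 in a tight arrangement. It judged that the carbene opposite C6 weakened that alkyl bond and unsettled the start, and it took the site opposite the weakly donating bromide to be electron-poor and ready to accept the hydride. The ester on C6 made the forming alkene electron-poor, and the forecaster reasoned that back-donation from a metal enriched by the hydride would hold that alkene firmly. Against this it set the hydride opposite bromide, the alkene kept opposite the carbene, the mesityl groups crowding the aryl-bearing alkene, and the lost freedom of the aryl group on C4. The distant triazole and hydroxyl arm, it thought, would matter little, apart from a possible weak contact. Overall it settled on a nearly thermoneutral step, a little uphill, with a strong agostic contact traded for a hydride and a bound alkene. It also placed the saddle late, with Pd5-H4 near a full hydride length and C4-H4 well stretched past an agostic value.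

OrbMol v2 aims to copy ωB97M-V/def2-TZVPD; a small network taught at that level on like steps corrected the electronic energies. Now we read the calculation, point by point. Gas-phase electronic energy is meant, measured from the first minimum. We land on a saddle point 1.9 kcal/mol above the start. The barrier is that of a single initial conformer. For the barrier the forecast came to 4.5 kcal/mol, 2.6 kcal/mol too high. The end lies 1.1 kcal/mol below the start. On end minus start the forecaster said 1.5 kcal/mol, which is 2.6 kcal/mol too high. In one direction, forward or back, the barrier is near the error of the method. Electronic energies include no zero-point energy, and a hydrogen moves in this step.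

Now the distances go on the board. At the start C4-H4 is 1.24 Å, at the transition state 1.66 Å. On C4-H4 in the transition state the forecaster gave 1.45 Å, which is 0.21 Å too short. Pd5-H4 goes from 1.55 Å at the saddle point to 1.52 Å at the end. The guess for Pd5-H4 at the transition state, 1.62 Å, proved 0.07 Å too long.

The alkene carbons and the metal come next. Pd5-C4 is 2.26 Å at the start and 2.23 Å at the saddle point, and at the start Pd5-C6 is 2.05 Å, at the saddle point 2.13 Å, at the end 2.23 Å. C6-C4 goes from 1.47 Å through 1.41 Å at the transition state to 1.37 Å. Pd5-C2 goes from 2.05 Å at the start to 2.02 Å at the transition state and to 1.99 Å at the end, and at the saddle point Pd5-Br3 reads 2.50 Å; it is 2.44 Å at the start and 2.57 Å at the end. At the start C6 stands across Pd5 from C2, at the end the former H4 from Br3; rearranged forms were not computed. At the end the two groups on the bound alkene stand on opposite sides of the double bond.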